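Look at the drawing before anything else: `C=CC[N+:8](=[CH2:5])[O-:7].COC(=O)[CH:6]=[CH2:4]>>C=CC[N:8]1[CH2:5][CH2:4][C@H:6](C(=O)OC)[O:7]1`. What sits on the reacting atoms? In `C=CC[N+:8](=[CH2:5])[O-:7]` the nitrogen N8 bears the formal positive charge and carries three things: an allyl group, the oxygen O7 with its formal negative charge, and the methylene end C5, joined to N8 by a double bond. The allyl group's own double bond is drawn unchanged on the product side, so you can set it aside. What about the other molecule? In `[CH2:4]=[CH:6]C(=O)OC`, methyl acrylate, C4 is a bare methylene end, C6 carries one hydrogen and the ester group, and a double bond joins C4 and C6. The ester group is drawn the same on both sides.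

Now where does each atom end up? Read the product, `C=CC[N:8]1[CH2:5][CH2:4][C@H:6](C(=O)OC)[O:7]1`: C5 is bonded to C4, O7 is bonded to C6, and N8 still holds O7, C5 and the allyl group. Walk round it and you meet N8, C5, C4, C6 and O7, then N8 again, so the product has a five-membered ring with the ester group on C6, next to O7. C6 is a stereocentre in the product as drawn. How many bonds form? Two: C5-C4 forms and O7-C6 forms, in the same step. And the double bonds? C5-N8 drops to a single bond and C4-C6 drops to a single bond. The formal charges on N8 and O7 are gone in the drawn product. What shape does the saddle point take? The reacting atoms form a ring of five atoms there, and the transition state is endo, with the ester's carbonyl group s-cis to the C4-C6 double bond.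

How high is the barrier to this step? No structure was relaxed in a solvent: each number there rests on single points at the gas-phase geometries and is set against the gas phase; energies are electronic, at B3LYP-D3(BJ)/def2-SVP, the barrier counted from the complex of the two partners; 0.5 kcal/mol or less counts as about the same. The calculation gives this step a barrier of 10.0 kcal/mol in the gas phase. Acetonitrile raises the barrier by 0.2 kcal/mol in the conductor-like model and lowers it by 0.5 kcal/mol in SMD: both count as about the same as in the gas phase. Toluene raises the barrier by 0.1 kcal/mol in the conductor-like model and lowers it by 0.4 kcal/mol in SMD: both count as about the same as in the gas phase. In the conductor-like model the barrier comes out about the same in acetonitrile and in toluene: 0.1 kcal/mol apart. The charges are IAO charges. The labelled atoms, as drawn, are C5, N8 and O7 of `C=CC[N+:8](=[CH2:5])[O-:7]` and C4 and C6 of `[CH2:4]=[CH:6]C(=O)OC`: at them C5-C4 forms, O7-C6 forms, C5-N8 drops to a single bond and C4-C6 drops to a single bond. Signs aside, the labelled atoms bear 0.24 e less charge at the transition state than at the reactant end of the path. In every 100 steps computed alike whose labelled atoms bear over 0.10 e less charge, signs aside, at the transition state, acetonitrile in the conductor-like model lowers the barrier in 31, raises it in 33 and leaves it about the same in 36: this step belongs to the 36 with about the same barrier; in SMD acetonitrile leaves this step's barrier about the same.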